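`CN(C)C(=O)c1cc[c:9](-[c:2]2[n:5][o:6][c:7](=O)[o:3]2)cn1`

Take nothing beyond the drawing to begin with. C9, a carbon of a pyridine ring that also carries a dimethylamide group, bears C2 of a five-membered ring. In that ring C2 is double-bonded to N5 and single-bonded to O3, O6 links N5 to C7, and C7 carries a carbonyl oxygen and is bonded to O3. The step as drawn is `CN(C)C(=O)c1cc[c:9](-[c:2]2[n:5][o:6][c:7](=O)[o:3]2)cn1>>CN(C)C(=O)c1cc[c:9]([N:5]=[C:2]=[O:3])cn1.O=[C:7]=[O:6]`. The step drawn here, read from left to right, is a loss of carbon dioxide from a dioxazolone to an isocyanate (the Lossen type). Comparing the two sides, C9-N5 forms while C9-C2, N5-O6 and C7-O3 break. C7 leaves with O6 and its carbonyl oxygen as carbon dioxide, and C2 stays with N5 and O3 in the isocyanate.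

What should such a structure do, judged from the drawing alone? The forecaster reasoned that the barrier would be set mainly by the cost of stretching N5-O6 and C7-O3 before the aryl migration could compensate. It reasoned that such fragmentations would need heating without extreme temperatures, and it inferred the size of the barrier from that. The bonds to oxygen should loosen first, so C7-O3 was expected to break before C9-N5 forms. The forecaster pictured a transition state with the ring largely opened and the migration barely begun, roughly midway in geometry. The forecaster concluded that the path would run in two stages through one saddle: ring opening, then aryl migration with loss of carbon dioxide.

First the terms of the calculation. By bond order is meant the Wiberg bond order in the IAO basis. Barriers are counted from the minimum at the reactant end of the path; unless something else is named they are given in electronic energy, in the gas phase, at B3LYP-D3(BJ)/def2-SVP.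

Where does the transition state lie? The transition state lies at 37% of the stretch of the path in which the bonds change. The blind forecast that the transition state would be central holds: judged by how far the bond changes have come at the transition state, 45% on average (under 40% early, over 60% late), the transition state is central; the per cent of the stretch says where it lies on the way, which is another measure. What do N5 and C7 still hold on to at that point? 37% into the stretch of the path in which the bonds change, the electronic energy at B3LYP-D3(BJ)/def2-SVP in the gas phase stands at 42.4 kcal/mol above the minimum at the reactant end of the path; C9-N5 is 2.15 Å long (bond order 0.16), C9-C2 is 1.53 Å long (0.85), N5-O6 is 1.92 Å long (0.36), C7-O3 is 2.16 Å long (0.18).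

How high is that climb? The calculation gives a 44.9 kcal/mol barrier in electronic energy above the minimum at the reactant end of the path at ωB97M-V/def2-TZVP//B3LYP-D3(BJ)/def2-SVP in the gas phase. Beside it stands a 42.4 kcal/mol barrier in electronic energy above the minimum at the reactant end of the path at B3LYP-D3(BJ)/def2-SVP in the gas phase. The blind forecast of 32.0 kcal/mol for the barrier in electronic energy above the minimum at the reactant end of the path at B3LYP-D3(BJ)/def2-SVP in the gas phase came out 10.4 kcal/mol too low.

Which moves sooner, the breaking bond C7-O3 or the new bond C9-N5? The blind forecast that C7-O3 would change before C9-N5 along the path holds: along the path C9-N5 lags behind C7-O3. At what point of the stretch does each of those two reach the midpoint of its change? C7-O3 reaches half of its change at 19% of the stretch of the path in which the bonds change, and C9-N5 reaches half of its change at 62% of that stretch. And N5-O6, set against C9-N5? Along the path N5-O6 changes before C9-N5. How does C9-C2 stand against C7-O3? Along the path C7-O3 changes before C9-C2. Does the path divide into stages? The blind forecast that the path would run in two stages does not hold: the path has a single stage.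

And C9, which has to trade C2 for N5: how far has that exchange come at the last point of the stretch? 100% into the stretch of the path in which the bonds change, the electronic energy at B3LYP-D3(BJ)/def2-SVP in the gas phase stands at 17.2 kcal/mol below the minimum at the reactant end of the path; C9-N5 is 1.44 Å long (bond order 0.94), C9-C2 is 2.04 Å long (0.08), N5-O6 is 2.73 Å long (0.00), C7-O3 is 2.58 Å long (0.01). The point at 100% of that stretch is not the path's end: its energy stands 29.8 kcal/mol above the minimum at the product end of the path. The calculation finds a reaction energy in electronic energy between the minima at the two ends of the path at B3LYP-D3(BJ)/def2-SVP in the gas phase that comes to -47.0 kcal/mol.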